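`C/[CH:1]=[CH:7]/[CH:8]=[CH:5]/C.C1CC([CH:6]=[O:3])C1`

If the structures stay as they are and only the level of theory changes, how far does the barrier of this step shift?

Two bonds have to be made, C1-C6 and C5-O3, and both can be read from the reaction as drawn: `C/[CH:1]=[CH:7]/[CH:8]=[CH:5]/C.C1CC([CH:6]=[O:3])C1>>C[C@@H:1]1[CH:7]=[CH:8][C@H:5](C)[O:3][C@H:6]1C1CCC1`. In the drawing, no pair of bonded atoms comes apart. C6-O3 drops to a single bond. C1-C7 drops to a single bond, C8-C5 drops to a single bond, and C7-C8 rises to a double bond. As drawn, from left to right, this step is a hetero-Diels-Alder reaction of a diene with a heterodienophile. C1 and C5 are the two ends of the four-carbon chain, and each carries a methyl group. C6 carries the cyclobutyl group. The product has a six-membered ring containing one oxygen atom.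

At the saddle point the reacting atoms form a ring of six atoms, and the calculation finds the exo shape. That saddle point and the minima on both sides were optimised at B3LYP-D3(BJ)/def2-SVP in the gas phase. Every other level is a single point on those geometries. Your question therefore has three parts. What does each level do to the barrier? How high is the barrier at each level? And what is the reaction energy at each?

For what comes now, energies are given in electronic energy at B3LYP-D3(BJ)/def2-SVP in the gas phase and a barrier is counted from the separated molecules, unless something else is named.

Begin with the level that shares its basis set with the geometry's own. Set against B3LYP-D3(BJ)/def2-SVP, B3LYP/def2-SVP//B3LYP-D3(BJ)/def2-SVP raises the barrier, counted from the separated molecules, by 10.0 kcal/mol; both barriers are in electronic energy in the gas phase. Now change the functional as well, and take its two basis sets one after the other. Set against B3LYP-D3(BJ)/def2-SVP, ωB97X-D/6-311+G(d,p)//B3LYP-D3(BJ)/def2-SVP raises the barrier, counted from the separated molecules, by 5.1 kcal/mol; both barriers are in electronic energy in the gas phase. The other basis set comes now. Set against B3LYP-D3(BJ)/def2-SVP, ωB97X-D/def2-TZVP//B3LYP-D3(BJ)/def2-SVP raises the barrier, counted from the separated molecules, by 6.7 kcal/mol; both barriers are in electronic energy in the gas phase.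

Now for the barriers themselves, in the same order of levels. The geometry's own level is the base, and there the step has a barrier that comes to 19.5 kcal/mol above the separated molecules, in electronic energy at B3LYP-D3(BJ)/def2-SVP in the gas phase. The single point with the shared basis set returns a barrier that comes to 29.5 kcal/mol above the separated molecules, in electronic energy at B3LYP/def2-SVP//B3LYP-D3(BJ)/def2-SVP in the gas phase. The third level brings a barrier that comes to 24.6 kcal/mol above the separated molecules, in electronic energy at ωB97X-D/6-311+G(d,p)//B3LYP-D3(BJ)/def2-SVP in the gas phase. The last one leaves a barrier that comes to 26.2 kcal/mol above the separated molecules, in electronic energy at ωB97X-D/def2-TZVP//B3LYP-D3(BJ)/def2-SVP in the gas phase.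

Now the reaction energies, in that order again. The geometry's own level has a reaction energy that comes to -24.5 kcal/mol between the separate, relaxed molecules of the two sides, in electronic energy at B3LYP-D3(BJ)/def2-SVP in the gas phase. The single point with the shared basis set returns a reaction energy that comes to -15.5 kcal/mol between the separate, relaxed molecules of the two sides, in electronic energy at B3LYP/def2-SVP//B3LYP-D3(BJ)/def2-SVP in the gas phase. The third level brings a reaction energy that comes to -25.6 kcal/mol between the separate, relaxed molecules of the two sides, in electronic energy at ωB97X-D/6-311+G(d,p)//B3LYP-D3(BJ)/def2-SVP in the gas phase. The last one leaves a reaction energy that comes to -24.3 kcal/mol between the separate, relaxed molecules of the two sides, in electronic energy at ωB97X-D/def2-TZVP//B3LYP-D3(BJ)/def2-SVP in the gas phase.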